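We start at the reactant end of the path, with the two molecules side by side on the board and every bond as drawn on the left. We write out the whole step, with labels on the reacting atoms: `CS(=O)(=O)[N:4]=[N+:5]=[N-:6].C[C:9](C)=[CH2:8]>>CS(=O)(=O)[N:4]1[N:5]=[N:6][CH2:8][C:9]1(C)C`.

The step drawn here, read from left to right, is a 1,3-dipolar cycloaddition of an azide to an alkene.

Let us read the left side atom by atom. The azide carries a methyl group on a sulfur atom, and that sulfur also holds two oxygens, each by a double bond, and N4. From N4 a chain of three nitrogens runs on through N5 to N6: N5 bears a formal positive charge and N6 a formal negative one. In the other molecule, C9 holds two methyl groups and C8 is a methylene end, with the double bond C9-C8 between them.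

Now the right side. N4 is bonded to C9 and N6 to C8, so two bonds form and a ring of five atoms closes: N4, N5, N6, C8 and C9. In that ring C9-C8 drops to a single bond, and so does N4-N5. The sulfonyl group stays on N4, and the two methyl groups stay on C9.

What stands between the two sides is open, and we need a word on the numbers we are about to use. Unless something else is named, an energy here is an electronic energy at B3LYP-D3(BJ)/def2-SVP in the gas phase and a barrier is counted from the complex of the two partners. Charges are IAO charges and bond orders are Wiberg bond orders in the IAO basis.

Near the start of the stretch we keep our eyes on two pairs of atoms, N4 with C9 and N6 with C8. The point at 2% of the stretch of the path in which the bonds change has an electronic energy at B3LYP-D3(BJ)/def2-SVP in the gas phase of 11.6 kcal/mol above the complex of the two partners, with 2.58 Å for N4-C9 (bond order 0.05), 2.56 Å for N6-C8 (0.06).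

Now the top of the profile: where does the transition state lie? The transition state comes at 37% of the stretch of the path in which the bonds change. And how high does it stand? The calculation gives an 18.6 kcal/mol barrier above the complex of the two partners, in electronic energy at B3LYP-D3(BJ)/def2-SVP in the gas phase. Next to it stands a 22.8 kcal/mol barrier above the complex of the two partners, in electronic energy at ωB97M-V/def2-TZVP//B3LYP-D3(BJ)/def2-SVP in the gas phase.

How far have the two forming bonds changed at that point? The two forming bonds have made 31% of their change in bond order at the transition state, on average: by that measure (under 40% early, over 60% late) it is early; where it lies on the way, in per cent of the stretch, is another measure. The path runs in one stage.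

We turn to the closing part of the stretch and look again at N4-C9 and N6-C8. The point at 96% of the stretch of the path in which the bonds change has an electronic energy at B3LYP-D3(BJ)/def2-SVP in the gas phase of 10.5 kcal/mol below the complex of the two partners, with 1.68 Å for N4-C9 (bond order 0.81), 1.50 Å for N6-C8 (0.98). At 96% of that stretch the path is not yet at its end: the energy there lies 11.1 kcal/mol above the minimum at the product end of the path. For the step as drawn, the calculation has a -21.6 kcal/mol reaction energy between the minima at the two ends of the path, in electronic energy at B3LYP-D3(BJ)/def2-SVP in the gas phase.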